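What does "the barrier" of this step mean, and how many correct numbers can one saddle point carry under that name?

Two bonds have to form in `C[CH:8]=[N+:5]=[N-:1].CS/[CH:3]=[CH:4]/C>>CS[C@@H:3]1[N:1]=[N:5][C@@H:8](C)[C@H:4]1C`: C8-C4 and N1-C3. No bond breaks as drawn. C4-C3 drops to a single bond, and C8-N5 drops to a single bond. The drawn product holds a ring of five atoms: C3, N1, N5, C8 and C4. C3 bears the methylthio group, while C4 and C8 each bear a methyl group.

As drawn, from left to right, this step is a 1,3-dipolar cycloaddition of a diazo compound to an alkene.

Three questions are open. How high does the saddle point stand above the separated molecules? What becomes of that height when the kind of energy changes? What becomes of it when the same geometries go to other levels?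

The setting, unless another is named: electronic energy, ωB97M-V/def2-TZVP//B3LYP-D3(BJ)/def2-SVP, the gas phase, with a barrier measured from the separated molecules. The starting figure is a barrier that comes to 15.4 kcal/mol above the separated molecules, in electronic energy at ωB97M-V/def2-TZVP//B3LYP-D3(BJ)/def2-SVP in the gas phase.

The first move away from the bare electronic energy takes in the zero-point vibrations, and the result is a barrier that comes to 17.1 kcal/mol above the separated molecules, in electronic energy with zero-point energy at ωB97M-V/def2-TZVP//B3LYP-D3(BJ)/def2-SVP in the gas phase. In a parallel comparison, going from electronic energy to electronic energy with zero-point energy at B3LYP-D3(BJ)/def2-SVP in the gas phase raises the barrier, counted from the separated molecules, by 1.7 kcal/mol. Enthalpy is the next stop, with a barrier that comes to 16.3 kcal/mol above the separated molecules, in enthalpy at ωB97M-V/def2-TZVP//B3LYP-D3(BJ)/def2-SVP in the gas phase. In the same parallel comparison, going from electronic energy to enthalpy at B3LYP-D3(BJ)/def2-SVP in the gas phase moves the barrier, counted from the separated molecules, by 0.9 kcal/mol: the two values count as about the same. Free energy comes next, with a barrier that comes to 30.1 kcal/mol above the separated molecules, in free energy (harmonic, 1 atm) at ωB97M-V/def2-TZVP//B3LYP-D3(BJ)/def2-SVP in the gas phase.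

The treatment of low modes after Grimme gives each vibration an entropy between that of a harmonic oscillator and that of a free rotor, the closer to the rotor the softer the vibration, while zero-point energy and enthalpy stay harmonic. That treatment yields a barrier that comes to 30.5 kcal/mol above the separated molecules, in free energy (low modes after Grimme, 1 atm) at ωB97M-V/def2-TZVP//B3LYP-D3(BJ)/def2-SVP in the gas phase.

The standard state remains. Its change gives a barrier that comes to 28.2 kcal/mol above the separated molecules, in free energy (harmonic, 1 M) at ωB97M-V/def2-TZVP//B3LYP-D3(BJ)/def2-SVP in the gas phase. With the low modes treated after Grimme, the same change gives a barrier that comes to 28.6 kcal/mol above the separated molecules, in free energy (low modes after Grimme, 1 M) at ωB97M-V/def2-TZVP//B3LYP-D3(BJ)/def2-SVP in the gas phase.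

The last question concerns the level. Keeping the structures of the saddle point and of the minima on both sides as B3LYP-D3(BJ)/def2-SVP gave them, the barrier in electronic energy above the separated molecules in the gas phase is 11.5 kcal/mol at B3LYP-D3(BJ)/def2-SVP, 13.2 kcal/mol at M06-2X/6-31G(d), 16.7 kcal/mol at M06-2X/def2-TZVP, 11.1 kcal/mol at PBE0-D3(BJ)/def2-SVP and 15.4 kcal/mol at ωB97M-V/def2-TZVP. Set side by side, with B3LYP-D3(BJ)/def2-SVP as the reference, M06-2X/6-31G(d)//B3LYP-D3(BJ)/def2-SVP gives a barrier, counted from the separated molecules, that is 1.7 kcal/mol higher, in electronic energy in the gas phase. In the same comparison, with B3LYP-D3(BJ)/def2-SVP as the reference, M06-2X/def2-TZVP//B3LYP-D3(BJ)/def2-SVP gives a barrier, counted from the separated molecules, that is 5.2 kcal/mol higher, in electronic energy in the gas phase. Finally, with B3LYP-D3(BJ)/def2-SVP as the reference, PBE0-D3(BJ)/def2-SVP//B3LYP-D3(BJ)/def2-SVP moves the barrier, counted from the separated molecules, by no more than 0.4 kcal/mol, in electronic energy in the gas phase: the two values count as about the same.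

Where does the step lead? It ends at `CS[C@@H]1N=N[C@@H](C)[C@H]1C`. The path has a reaction energy of -27.8 kcal/mol between the minima at the two ends of the path, in electronic energy at B3LYP-D3(BJ)/def2-SVP in the gas phase. The path also has a reaction energy of -36.1 kcal/mol between the minima at the two ends of the path, in electronic energy at ωB97M-V/def2-TZVP//B3LYP-D3(BJ)/def2-SVP in the gas phase.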